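Student's question: what happens to the four-membered ring in `CO[C@@H:5]1[C:4](=O)[CH:1]=[C:9]1C1CC1>>CO/[CH:5]=[C:9](/C1CC1)[CH:1]=[C:4]=O`, and how hard is that step?

The forecaster pictured a four-membered ring unfolding into an open chain. Let us read the drawing slowly, the way it did, with nothing else at hand. C4 is the carbonyl carbon, C5 carries the methoxy group and one hydrogen, and C9 carries the cyclopropyl ring. C1 and C9 share the double bond of the ring. Reading from left to right, the C4-C5 bond breaks. C4-C1 rises to a double bond and C9-C5 rises to a double bond, while C1-C9 drops to a single bond. C4 keeps its oxygen, and the ring is gone.

The step drawn here, read from left to right, is an electrocyclic ring opening of a cyclobutenone to a vinylketene.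

Now for the forecaster's reasoning about the substituents. It reasoned that a lone pair on the methoxy oxygen could feed the orbital developing at C5. The forecaster argued that turning the methoxy group outward would give a conjugated enol ether, but it mistook the direction: in the drawn product the methoxy group has turned inward, cis to C1. On the forecaster's reading, those two effects should bring the barrier under the range expected for a bare cyclobutenone. The forecaster expected C4-C5 to be stretched at the saddle point and still partly bonding. The forecaster judged that the transition state would sit central between reactant and product. Keep those three points in mind while we open the calculation.

You asked how hard the step is, and energy is the place to begin. What follows is electronic energy at ωB97M-V/def2-TZVP on geometries from B3LYP-D3(BJ)/def2-SVP in the gas phase wherever nothing else is named, with each barrier counted from the reactant at its lowest located minimum. The balance between the two ends of the step is a -1.7 kcal/mol reaction energy in electronic energy between the separate, relaxed molecules of the two sides at ωB97M-V/def2-TZVP//B3LYP-D3(BJ)/def2-SVP in the gas phase. The climb itself comes out as a barrier of 37.0 kcal/mol in electronic energy above the reactant at its lowest located minimum at ωB97M-V/def2-TZVP//B3LYP-D3(BJ)/def2-SVP in the gas phase. The blind forecast of 28.0 kcal/mol for the barrier in electronic energy above the reactant at its lowest located minimum at ωB97M-V/def2-TZVP//B3LYP-D3(BJ)/def2-SVP in the gas phase lies 9.0 kcal/mol under the calculated value.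

Let us turn next to the one bond on our list that breaks. The optimised structures start from a C4-C5 distance of 1.57 Å at the reactant end of the path and arrive at a C4-C5 distance of 2.10 Å at the transition state. The forecast of 2.15 Å for C4-C5 is 0.05 Å longer than the calculated value and counts as a hit.

Lengths tell only part of the story, and the other bonds need a different measure. By bond order is meant the Wiberg bond order in the IAO basis, by charge the IAO charge, at B3LYP-D3(BJ)/def2-SVP. The saddle point has a bond order of 0.41 for C4-C5 at the transition state, with a bond order of 1.35 for C4-C1 and a bond order of 1.27 for C9-C5. Beside these stands a bond order of 1.35 for C1-C9.

Now look at the two atoms that part company, each at both places on the path. The carbonyl end carries 0.37 e on C4 at the reactant end of the path and 0.41 e on C4 at the transition state. The methoxy end carries 0.04 e on C5 at the reactant end of the path and -0.04 e on C5 at the transition state.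

One question remains, and it concerns the shape of the whole passage from ring to chain. The path runs in one stage. C4-C5 has made 58% of its change in bond order at the transition state. As for where the saddle point lies along the path, the blind forecast that the transition state would be central holds: the saddle point is central.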